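The forecaster's first thought on seeing the reaction `C[c:4]1[n:2][n:3][cH:1][n:8][n:5]1.CO/[CH:10]=[CH:11]/[N+](=O)[O-]>>CO[C@H:10]1[C@H:1]2[N:3]=[N:2][C@:4](C)([N:5]=[N:8]2)[C@@H:11]1[N+](=O)[O-]` was that the ring of six atoms should supply a four-atom fragment running from C1 through one of the two nitrogen pairs to C4, and that C10 and C11 should supply the two-atom unit. The step drawn here, read from left to right, is a Diels-Alder reaction of an azine with an alkene. Partner A is `C[c:4]1[n:2][n:3][cH:1][n:8][n:5]1`, which bears C1, N2, N3, C4, N5 and N8, and partner B is `CO/[CH:10]=[CH:11]/[N+](=O)[O-]`, which bears C10 and C11.

The forecaster reasoned that the ring would act as the acceptor and that the alkene would act as the donor. It thought the barrier would depend on how well the occupied pi orbital of the alkene could reach the empty pi orbital of the ring. The methoxy group on C10 should help that donation, while the nitro group on C11 should work against it. The forecaster concluded that the alkene would be a push-pull partner of moderate donor strength. It expected a barrier clearly below that of an unactivated alkene, and it expected that barrier to stay above that of a strongly donating enol ether without the nitro group. The new bonds were expected to form unevenly. C1 should be the more electrophilic site, and its contact with C10 should be well advanced. The forecaster misread the polarization of the alkene, which in fact makes C11 the nucleophilic end, and so expected it to leave the contact between C4 and C11 lagging, with a considerably longer distance. The forecaster concluded that the transition state should be central because one contact would be well formed while the other stayed long.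

The calculation starts from the saddle point itself. The path runs in one stage, and the saddle point has a single imaginary frequency of 537i cm-1. The optimised structure has a C4-C11 distance of 2.03 Å at the transition state. The forecast of 2.45 Å for C4-C11 turned out 0.42 Å too long. The same structure has a C1-C10 distance of 2.13 Å. The forecast of 2.15 Å for C1-C10 turned out 0.02 Å too long, which counts as a hit. Next on the path come a C4-C11 distance of 1.56 Å at the product end of the path and a C1-C10 distance of 1.57 Å. Of the stretching of the two forming bonds in the imaginary mode, C4-C11 makes up 63%.

By bond order is meant the Wiberg bond order in the IAO basis, by charge the IAO charge, at B3LYP-D3(BJ)/def2-SVP. The saddle point carries a bond order of 0.46 for C4-C11 at the transition state and a bond order of 0.36 for C1-C10. In the product, N5-N8 and N2-N3 are drawn as double bonds. The transition state has a bond order of 1.64 for N5-N8 at the transition state and a bond order of 1.61 for N2-N3. The two forming bonds show a synchronicity of 0.89 at the transition state. C4-C11 has covered 50% of the way to its product bond order at the transition state, and C1-C10 has covered 40% of the way to its product bond order. The two forming bonds have made 45% of their change in bond order on average. The blind forecast that the transition state would be central holds: the transition state is central.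

The energies remain. Energies are given in electronic energy at ωB97M-V/def2-TZVP//B3LYP-D3(BJ)/def2-SVP in the gas phase and a barrier is counted from the separated molecules, unless something else is named. The step as a whole comes with a reaction energy of -16.2 kcal/mol in electronic energy between the separate, relaxed molecules of the two sides at ωB97M-V/def2-TZVP//B3LYP-D3(BJ)/def2-SVP in the gas phase. For the climb itself, the 25.9 kcal/mol of electronic energy to distort partner A, the 17.0 kcal/mol of electronic energy to distort partner B and the electronic interaction energy of -26.2 kcal/mol between them add up to the barrier of 16.7 kcal/mol in electronic energy above the separated molecules at B3LYP-D3(BJ)/def2-SVP in the gas phase. The final figure for the climb is a barrier of 21.7 kcal/mol in electronic energy above the separated molecules at ωB97M-V/def2-TZVP//B3LYP-D3(BJ)/def2-SVP in the gas phase. The blind forecast of 18.0 kcal/mol for the barrier in electronic energy above the separated molecules at ωB97M-V/def2-TZVP//B3LYP-D3(BJ)/def2-SVP in the gas phase turned out 3.7 kcal/mol too low.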